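Start with what is drawn. One partner is `[H]/[O+]=[C-:8]\[OH:6]`, a carbon C8 that carries two oxygen substituents and a formal negative charge, next to a formally positive oxygen. Each oxygen bears a hydrogen, and the one that matters here is H6 on O6. The other partner is the allene `C=[C:3]=[C:1](C)C`. Its central carbon C3 is double-bonded on one side to an unsubstituted methylene end and on the other side to C1, which carries two methyl groups. The product is `C=[C:3]([C:8](O)=[O:6])[CH:1](C)C`, an acrylic acid with an isopropyl group on the carbon next to the carboxyl group.

Reading reactants against product gives the list of changes. C8-C3 forms, and this links the two partners. C1-H6 forms, which turns the dimethyl-substituted carbon into the methine of the isopropyl group. O6-H6 breaks. C8-O6 rises to a double bond, the carbonyl of the acid, and C1-C3 drops to a single bond, as does the bond from C8 to the other, formally positive oxygen. The methylene double bond on the other side of C3 stays as drawn. The reacting atoms C8, O6, H6, C1 and C3 form a ring of five atoms at the transition state.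

That leaves several things open. How high is the barrier? Where on the path does the transition state lie? Does the hydrogen leave O6 and arrive at C1 in one motion, or is there a gap between the two events?

Two conventions are needed to read what comes next: by bond order is meant the Wiberg bond order in the IAO basis, by charge the IAO charge, and energies are given in electronic energy at B3LYP-D3(BJ)/def2-SVP in the gas phase, unless something else is named, and a barrier is counted from the complex of the two partners.

Begin at the reactant end, and look at how far C8 stands from C3 and whether H6 still belongs to O6. In the calculation, at 1% of the stretch of the path in which the bonds change the electronic energy at B3LYP-D3(BJ)/def2-SVP in the gas phase is 12.8 kcal/mol above the complex of the two partners, with C8-C3 at 2.48 Å (bond order 0.10), C1-H6 at 1.89 Å (0.07), O6-H6 at 1.00 Å (0.75).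

The next thing to look for is the top of the climb. The computed path shows that the transition state comes at 27% of the stretch of the path in which the bonds change. For the height, the geometry's own level yields a barrier in electronic energy above the complex of the two partners at B3LYP-D3(BJ)/def2-SVP in the gas phase that comes to 17.6 kcal/mol. Single points on the same geometries give a barrier in electronic energy above the complex of the two partners at ωB97M-V/def2-TZVP//B3LYP-D3(BJ)/def2-SVP in the gas phase that comes to 23.2 kcal/mol.

Now the question of the hydrogen, which sits between its old partner O6 and its new partner C1. As for the two bonds to H6, along the path O6-H6 and C1-H6 change together.

What remains is the product side of the path. The things to check there are where H6 now sits, what is left of its link to O6, and how close C8 and C3 have come to an ordinary carbon-carbon single bond. On the way to the acid, at 75% of the stretch of the path in which the bonds change the electronic energy at B3LYP-D3(BJ)/def2-SVP in the gas phase is 29.0 kcal/mol below the complex of the two partners, with C8-C3 at 1.82 Å (bond order 0.85), C1-H6 at 1.09 Å (0.84), O6-H6 at 1.72 Å (0.06).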